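Question: how high is the barrier for closing `C[c:9]1[cH:7]o[c:3](O)[c:8]1N` to `CC1=C(N)C2(O)OC12`, and how does that number move when the level of theory is changed?

The new bond lies in a ring of three atoms at the saddle point, and the place to begin is the pair C3 and C7. In the reactant `C[c:9]1[cH:7]o[c:3](O)[c:8]1N` these are the two ring carbons on either side of the ring oxygen. C3 carries the hydroxyl group and C7 carries a hydrogen. Across the ring they have no bond to each other. In the product `C[C:9]1=[C:8](N)[C:3]2(O)O[CH:7]21` the bond C3-C7 forms, so the oxygen now bridges two carbons that are joined directly, and a three-membered ring shares the C3-C7 edge with a four-membered carbon ring made of C3, C8, C9 and C7. The amino group stays on C8 and the methyl group stays on C9. As drawn, the product keeps one double bond in the carbon ring, between C8 and C9, while C3 and C7 each have only single bonds.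

The whole step is written `C[c:9]1[cH:7]o[c:3](O)[c:8]1N>>C[C:9]1=[C:8](N)[C:3]2(O)O[CH:7]21`. No atom leaves and none is added; the five-membered ring is traded for two small fused rings.

Two things are open. How high is the saddle point above the reactant minimum? How does that height move from one level to the next?

On the convention, what follows is electronic energy at B3LYP-D3(BJ)/def2-SVP in the gas phase wherever nothing else is named, with each barrier counted from the minimum at the reactant end of the path. For the climb itself the calculation gives a barrier of 91.1 kcal/mol in electronic energy above the minimum at the reactant end of the path at B3LYP-D3(BJ)/def2-SVP in the gas phase.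

Next come the single points on those optimised structures. Leaving the dispersion term out, the calculation gives a barrier of 90.7 kcal/mol in electronic energy above the minimum at the reactant end of the path at B3LYP/def2-SVP//B3LYP-D3(BJ)/def2-SVP in the gas phase. The next level yields a barrier of 90.4 kcal/mol in electronic energy above the minimum at the reactant end of the path at M06-2X/def2-TZVP//B3LYP-D3(BJ)/def2-SVP in the gas phase. The last one yields a barrier of 88.8 kcal/mol in electronic energy above the minimum at the reactant end of the path at ωB97M-V/def2-TZVP//B3LYP-D3(BJ)/def2-SVP in the gas phase.

What does the product minimum cost relative to the reactant minimum? The calculation gives a reaction energy of 63.3 kcal/mol in electronic energy between the minima at the two ends of the path at B3LYP-D3(BJ)/def2-SVP in the gas phase. The dispersion-free single points give a reaction energy of 62.5 kcal/mol in electronic energy between the minima at the two ends of the path at B3LYP/def2-SVP//B3LYP-D3(BJ)/def2-SVP in the gas phase. Then come a reaction energy of 60.0 kcal/mol in electronic energy between the minima at the two ends of the path at M06-2X/def2-TZVP//B3LYP-D3(BJ)/def2-SVP in the gas phase and a reaction energy of 58.9 kcal/mol in electronic energy between the minima at the two ends of the path at ωB97M-V/def2-TZVP//B3LYP-D3(BJ)/def2-SVP in the gas phase.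

Now the shifts of the barrier, in the same order. According to the calculation, at B3LYP-D3(BJ)/def2-SVP, in electronic energy, the D3(BJ) dispersion term moves the barrier, counted from the minimum at the reactant end of the path, by 0.4 kcal/mol, which counts as about the same. Then, going from B3LYP-D3(BJ)/def2-SVP to M06-2X/def2-TZVP//B3LYP-D3(BJ)/def2-SVP, in electronic energy in the gas phase, moves the barrier, counted from the minimum at the reactant end of the path, by 0.6 kcal/mol, which counts as about the same. Finally, going from B3LYP-D3(BJ)/def2-SVP to ωB97M-V/def2-TZVP//B3LYP-D3(BJ)/def2-SVP, in electronic energy in the gas phase, lowers the barrier, counted from the minimum at the reactant end of the path, by 2.3 kcal/mol.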